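How high is the barrier in `[CH2:4]=[NH+:9][CH2-:2].C[C:5](Oc1ccccc1)=[CH2:8]>>C[C@@:5]1(Oc2ccccc2)[CH2:2][NH:9][CH2:4][CH2:8]1`, and what does its transition state look like?

On seeing the structures, the forecaster thought that this ylide should be a very reactive partner because it carries no electron-withdrawing group. Before we follow that thought, let us read the drawing together. As drawn, from left to right, this step is a 1,3-dipolar cycloaddition of an azomethine ylide to an alkene. Partner A is `[CH2:4]=[NH+:9][CH2-:2]`, which bears C2, C4 and N9, and partner B is `[CH2:8]=[C:5](C)Oc1ccccc1`, which bears C5 and C8.

Now walk along the atoms of partner A. N9 stands between C2 and C4 and carries the formal positive charge, while C2 carries the formal negative one. C4 is joined to N9 by a double bond. In partner B, C8 is a bare methylene end, joined by a double bond to C5. C5 bears the methyl group and the phenoxy group. Two new bonds are drawn, C4-C8 and C2-C5, and the product is a ring of five atoms that holds N9. In the same step C4-N9 drops to a single bond, and C8-C5 drops to a single bond. C5 ends up as a ring carbon that keeps its methyl and phenoxy groups.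

Back to the forecaster, who had only this drawing to work from. It reasoned that the phenoxy oxygen would donate into the double bond and raise its empty orbital. The forecaster argued that the match with the dipole should then be poorer than with an acceptor-bearing alkene. The forecaster judged that the barrier would sit noticeably above what the same ylide would face with such an alkene.

The two forming distances came next. The forecaster reasoned that C2 would have a harder approach to a carbon carrying both of those groups. The forecaster argued that the oxygen would polarise the double bond so that C8 would engage the dipole carbon most readily. The forecaster concluded that C4-C8 would be clearly the shorter of the two distances at the transition state. The forecaster expected an early transition state because it thought the dipole very reactive and the reaction strongly exothermic.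

Now let us turn to the calculation, taking one question at a time. Here the level is ωB97X-D/def2-TZVP//B3LYP-D3(BJ)/def2-SVP in the gas phase, energies are told in electronic energy with zero-point energy and a barrier is measured from the separated molecules, save where something else is named. Over the whole step the calculation gives a reaction energy of -60.7 kcal/mol between the separate, relaxed molecules of the two sides, in electronic energy with zero-point energy at ωB97X-D/def2-TZVP//B3LYP-D3(BJ)/def2-SVP in the gas phase. How high is the pass on the way there? In the calculation, with the saddle point and the minima on both sides kept as optimised at B3LYP-D3(BJ)/def2-SVP, the barrier in electronic energy with zero-point energy above the separated molecules in the gas phase comes to 2.9 kcal/mol at B3LYP-D3(BJ)/def2-SVP, 6.2 kcal/mol at B3LYP-D3(BJ)/def2-TZVP, 4.5 kcal/mol at PBE0-D3(BJ)/def2-TZVP and 7.8 kcal/mol at ωB97X-D/def2-TZVP. The blind forecast of 11.0 kcal/mol for the barrier in electronic energy with zero-point energy above the separated molecules at ωB97X-D/def2-TZVP//B3LYP-D3(BJ)/def2-SVP in the gas phase proved 3.2 kcal/mol too high.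

What goes into that pass? Each partner has to change its shape to reach it. The electronic distortion energy of partner A at B3LYP-D3(BJ)/def2-SVP in the gas phase, 5.8 kcal/mol, is smaller than that of partner B, 7.9 kcal/mol. Against those costs stands an electronic interaction energy of -12.6 kcal/mol between the two distorted partners at the transition state at B3LYP-D3(BJ)/def2-SVP in the gas phase.

Next, the structure at the top of the pass. The optimised saddle point has a single imaginary frequency of 296i cm-1. Of the stretching of the two forming bonds in the imaginary mode, C4-C8 makes up 50%, and of the stretching of the two forming bonds in the imaginary mode, C2-C5 makes up 50%.

Take the new bond on C8 now. The optimised structure has a C4-C8 distance of 2.47 Å at the transition state, set against a C4-C8 distance of 1.55 Å at the product end of the path. The blind forecast of 2.20 Å for C4-C8 at the transition state proved 0.27 Å too short.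

The new bond on C5 comes next, and the computed path shows a C2-C5 distance of 2.46 Å, set against a C2-C5 distance of 1.55 Å at the product end of the path. The blind forecast of 2.45 Å for C2-C5 at the transition state proved 0.01 Å too short, which counts as a hit. Side by side, C4-C8 at the transition state, 2.47 Å, and C2-C5, 2.46 Å, are about the same.

Distances are one view, and the electrons give another. Bond orders are Wiberg bond orders in the IAO basis and charges are IAO charges, at B3LYP-D3(BJ)/def2-SVP. The two new bonds carry a bond order of 0.26 for C4-C8 at the transition state and a bond order of 0.24 for C2-C5. The bonds already present in the partners carry a bond order of 1.34 for C4-N9, a bond order of 1.63 for C8-C5 and a bond order of 1.35 for N9-C2. Charge passes between the two molecules as well: partner A has given up 0.14 e of charge at the transition state, and partner B has taken up 0.14 e of charge at the transition state.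

How far have the new bonds come? C4-C8 has made 26% of its change in bond order at the transition state, and C2-C5 has made 24% of its change in bond order. On average the two forming bonds stand at 25% of their change in bond order. At the transition state, C4-C8 and C2-C5 are about equally far along. Turning to the position of the saddle point on the path, the blind forecast that the transition state would be early holds: this is an early transition state.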